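The ring of atoms in which the bonds change has five members at the saddle point of this step, `C/[N:6]=[N+:3](\C)[N-:2]C(=O)C(F)(F)F.N#C[C:4]#[C:5]C#N>>C[N:6]1[N:3](C)[N:2](C(=O)C(F)(F)F)[C:5](C#N)=[C:4]1C#N`: N6, N3, N2, C5 and C4. Three of these atoms come from `C/[N:6]=[N+:3](\C)[N-:2]C(=O)C(F)(F)F`, an open chain of three nitrogens. N6 carries a methyl group and is drawn with a double bond to N3. N3, the middle nitrogen, carries the second methyl group and a formal positive charge. N2 stands at the other end of the chain, carries a formal negative charge and is bonded to the carbonyl carbon of a trifluoroacetyl group. The two remaining ring atoms come from `N#C[C:4]#[C:5]C#N`, in which C4 and C5 are joined by a triple bond and each bears one cyano group. That molecule is symmetric as drawn, so the labels C4 and C5 tell its two carbons apart by the nitrogen that each one meets. The two ends of the nitrogen chain are the atoms that take up new partners: N6-C4 forms and N2-C5 forms in the same step, and no bond breaks. N6-N3 drops to a single bond, and C4-C5 drops to a double bond. The product `C[N:6]1[C:4](C#N)=[C:5](C#N)[N:2](C(=O)C(F)(F)F)[N:3]1C` is drawn with a five-membered ring and with no formal charge. In that ring C4 is bonded to N6 and a cyano group, and C5 to N2 and the other cyano group. The trifluoroacetyl group stays on N2, and the methyl groups stay on N6 and N3, so each ring nitrogen has three single bonds. How high is the barrier to this ring closure?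

Each number in a solvent rests on single points at the gas-phase geometries, in electronic energy at B3LYP-D3(BJ)/def2-SVP, and is set against the gas phase; the barrier is counted from the complex of the two partners; up to 0.5 kcal/mol counts as about the same. The calculation finds a barrier of 11.7 kcal/mol in the gas phase for this ring closure. With the conductor-like model, acetonitrile lowers the barrier by 0.7 kcal/mol; toluene lowers it by 0.3 kcal/mol: the second counts as about the same as in the gas phase. With SMD, acetonitrile lowers the barrier by 0.9 kcal/mol; toluene lowers it by 0.4 kcal/mol: the second counts as about the same as in the gas phase. For each solvent the two continuum models, the conductor-like one and SMD, give barriers within 0.5 kcal/mol of each other. Charges are IAO charges. The labelled atoms are the three nitrogens N6, N3 and N2 of the chain and the two carbons C4 and C5 of the triple bond; at them N6-C4 and N2-C5 form, N6-N3 drops to a single bond and C4-C5 drops to a double bond, while N3-N2 is drawn single on both sides. Signs aside, the labelled atoms bear 0.22 e less charge at the transition state than at the reactant end of the path. Of every 100 steps computed alike whose labelled atoms bear over 0.10 e less charge, signs aside, at the transition state, acetonitrile in the conductor-like model lowers the barrier in 31, leaves it about the same in 35 and raises it in 34: this step is one of the 31 with the lower barrier; in SMD acetonitrile lowers this step's barrier.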